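`[BH3-:5][NH3+:8].C/[CH:9]=[N:3]/c1ccc(F)cc1`

Bonds to make, H8-N3 and H5-C9, and bonds to break, H8-N8 and B5-H5, with each hydrogen named for the atom it starts on, all carry labels on their heavy atoms in this drawing: `[BH3-:5][NH3+:8].C/[CH:9]=[N:3]/c1ccc(F)cc1>>[BH2:5][NH2:8].C[CH2:9][NH:3]c1ccc(F)cc1`. The step drawn here, read from left to right, is a transfer of two hydrogens from an amine borane to an imine. Starting with the amine borane, `[BH3-:5][NH3+:8]`: one boron bonded to one nitrogen. B5 carries three hydrogens, H5 among them, and has the formal minus charge. N8 also carries three hydrogens, H8 among them, and has the formal plus charge. Then the imine, `C/[CH:9]=[N:3]/c1ccc(F)cc1`, with its double bond between C9 and N3. C9 bears a methyl group and one hydrogen. N3 bears a phenyl ring with fluorine para to the nitrogen, and no hydrogen at all. In the step, C9-N3 drops to a single bond. New in `C[CH2:9][NH:3]c1ccc(F)cc1`, a secondary amine: N3 now bears the former H8, and C9 now bears the former H5 as its second hydrogen. In `[BH2:5][NH2:8]`, B5 and N8 have two hydrogens each, and the formal charges are gone. One level throughout, B3LYP-D3(BJ)/def2-SVP, gas phase, geometries and harmonic frequencies included; in this class two molecules meet at the saddle point; each barrier is taken from the separated molecules. The energy that vibrations keep at absolute zero, the zero-point energy, differs between starting point and saddle point: that difference is added to the electronic barrier. With zero-point energy the barrier of this step reads 2.0 kcal/mol, in electronic energy 2.9 kcal/mol: they differ by the correction, -0.9 kcal/mol. 78 steps of the class are counted: their median correction is -1.3 kcal/mol, and four of five run from -1.9 kcal/mol to -0.8 kcal/mol; this step's correction lies inside that range. An estimate for a further step of the class: its electronic barrier with 1.3 kcal/mol taken off, give or take 0.6 kcal/mol; at least four counted steps in five bear that out. Here: 2.9 kcal/mol less 1.3 kcal/mol leaves 1.6 kcal/mol, against 2.0 kcal/mol computed: 0.4 kcal/mol apart, inside the margin. On the same geometries the more reliable ωB97M-V/def2-TZVP gives this step an electronic barrier of 10.2 kcal/mol.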